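`C[C:2](C)=[S+:1][O-:8].N#Cc1cccc([C:6]#[CH:3])c1`

Two methyl groups sit on C2 of the sulfine, where a double bond joins C2 to S1; S1 carries a formal positive charge and O8, bonded to it, a formal negative charge. In the alkyne, C3 is the end of the triple bond that bears a hydrogen atom, and C6 is the end that bears a benzene ring, with a cyano group in the meta position to the alkyne. The reaction as drawn is `C[C:2](C)=[S+:1][O-:8].N#Cc1cccc([C:6]#[CH:3])c1>>C[C:2]1(C)[S:1][O:8][C:6](c2cccc(C#N)c2)=[CH:3]1`. As drawn, from left to right, this step is a 1,3-dipolar cycloaddition of a sulfine (a thiocarbonyl oxide) to an alkyne. The left side holds two separate molecules, the sulfine `C[C:2](C)=[S+:1][O-:8]` and the alkyne `[CH:3]#[C:6]c1cccc(C#N)c1`, and the right side holds one, `C[C:2]1(C)[CH:3]=[C:6](c2cccc(C#N)c2)[O:8][S:1]1`. This product is an uncharged molecule built on a five-membered ring of one sulfur, one oxygen and three carbon atoms. Two bonds are new on the product side. C2-C3 forms between the dimethyl-substituted carbon of the sulfine and the hydrogen-bearing end of the alkyne. O8-C6 forms between the oxygen of the sulfine and the aryl-bearing end of the alkyne. Of the two ways of pairing the ends of the dipole with the ends of the alkyne, the drawing shows this one, with the aryl group on the ring carbon bonded to oxygen. No connection between atoms is gone on the product side. The formal charges on S1 and O8 have no counterpart on the right. C2-S1 drops to a single bond. C3-C6 is a triple bond on the left and a double bond on the right. Geometries, harmonic frequencies and energies are all computed at B3LYP-D3(BJ)/def2-SVP in the gas phase; both reaction energies are taken between the separate, relaxed molecules of the two sides, the reactant side's energy being taken off the product side's; the class is one in which two molecules become one. This step has an electronic reaction energy of -60.4 kcal/mol; with zero-point energy it stands at -56.3 kcal/mol: a correction of +4.1 kcal/mol. Zero-point energy is what vibrations hold even at absolute zero; one molecule made from two has more vibrations than the two had together. Over 22,029 computed steps of every class in which two molecules become one (up to 28 non-hydrogen atoms), the correction has a median of +4.5 kcal/mol, and four in five lie between +3.4 kcal/mol and +5.6 kcal/mol; for a step whose class is not counted, that gives: electronic reaction energy plus 4.5 kcal/mol, margin 1.1 kcal/mol. That count is mostly of cycloadditions, though, and a whole class of any kind can lie outside its margin. Among 679 counted steps of this class the median correction is +4.3 kcal/mol; +3.8 kcal/mol to +4.8 kcal/mol holds four in five; this step's own correction lies inside that range. To estimate the reaction energy with zero-point energy of a further step of this class, add 4.3 kcal/mol to its electronic reaction energy and allow 0.5 kcal/mol, that range's farthest reach from its median; it is the correction's spread that the margin measures: how accurate the reaction energy is at this level is another matter. This step by the coarser rule: -55.9 kcal/mol, against -56.3 kcal/mol from the calculation, a gap of 0.4 kcal/mol, inside that rule's margin of 1.1 kcal/mol. The class's rule, worked likewise: -60.4 kcal/mol plus 4.3 kcal/mol gives -56.1 kcal/mol, 0.2 kcal/mol from the computed -56.3 kcal/mol, inside the class's margin of 0.5 kcal/mol; the nearer estimate is the class's. The def2-SVP basis is too small for the bonds of oxidised sulfur. With the geometries unchanged, a better level, ωB97M-V/def2-TZVP, gives this step an electronic reaction energy of -49.1 kcal/mol.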